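Across the labelled reaction `C/[N:2]=[C:7](\c1cccc([N+](=O)[O-])c1)[O:4][C:8](C)=O>>C[N:2]([C:7](c1cccc([N+](=O)[O-])c1)=[O:4])[C:8](C)=O`, N2-C8 has to form and O4-C8 has to break. As drawn, from left to right, this step is a Mumm rearrangement.

All four reacting atoms lie on one short chain of the reactant: N2 is joined by a double bond to C7, C7 by a single bond to O4, and O4 by a single bond to C8. N2 bears a methyl group as its other substituent. C7 carries, as its third substituent, a phenyl ring with a nitro group meta to the point of attachment. C8 is the carbonyl carbon of an acetyl group, with a methyl group and a doubly bonded oxygen of its own. None of the four reacting atoms bears a hydrogen. The nitro group holds the only formal charges in the molecule, one positive and one negative, and it stands apart from the bonds that change.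

N2 and O4 are both attached to C7, and the acetyl group starts on one of these two atoms and ends on the other. Reactant and product are isomers: every atom of the one is found in the other. C7-O4 rises to a double bond, and C7-N2 drops to a single bond. The product is an imide: N2 now bears three carbons, namely its methyl carbon, C7 and C8, and both C7 and C8 are carbonyl carbons attached to it.

The geometries come from B3LYP-D3(BJ)/def2-SVP; the barriers, electronic energies in the gas phase, count from the reactant at its lowest located minimum. This step's barrier is 22.2 kcal/mol at M06-2X/def2-TZVP and 20.1 kcal/mol at ωB97M-V/def2-TZVP: it moves by -2.1 kcal/mol. Eight of ten of the 39 steps of its class computed alike show a move between -2.9 kcal/mol and -2.1 kcal/mol, with a median of -2.5 kcal/mol: this step lies at the upper edge of that span. What to allow for on a next step of this class computed alike: 0.4 kcal/mol around the barrier at M06-2X/def2-TZVP with the class's median added, as in eight of ten or more of these steps. This step's own sum, 19.7 kcal/mol, misses its barrier at ωB97M-V/def2-TZVP by 0.4 kcal/mol: within the allowance.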